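What does the forecaster see first in `CC(=O)O[C:1]1=[CH:5][CH2:7][C:4](=O)[O:8][C@@H:6]1C>>CC(=O)O/[C:1]([CH:5]=[CH2:7])=[CH:6]\C.O=[C:4]=[O:8]`? A six-membered lactone ring with an acetoxy group on its double bond, and carbon dioxide on the far side of the arrow.

As drawn, from left to right, this step is a retro-hetero-Diels-Alder loss of carbon dioxide from a 3,6-dihydro-2-pyranone to a diene.

Before any number, read the ring. It runs C1, C5, C7, C4, O8, C6 and back to C1. C1 and C5 share the drawn double bond. C1 carries the acetoxy oxygen, C6 carries the methyl group and O8, C4 is the carbonyl carbon, and C7 is a methylene. Two bonds must break, C7-C4 and C6-O8, and the four carbons C6, C1, C5 and C7 are left as a diene.

What can be argued from this drawing alone? The forecaster reasoned that stretching C6-O8 would put partial positive character on C6, and that the methyl group would stabilize it. It reasoned that the departing oxygen would hold negative charge as part of a carboxylate-like fragment. The forecaster expected both breaking bonds to be partly broken at the saddle point, each at a stretched length of its own. The forecaster pictured the diene as partly formed there. The forecaster reasoned that the climb would be spread over both bonds, so the saddle point should be central.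

And the height of the pass? The forecaster reasoned that the acetoxy oxygen on C1 would feed electron density into the forming diene and lower the barrier somewhat. It argued that carbon dioxide would be a poor partner to shed, which should keep the barrier up, but that premise is mistaken: carbon dioxide is a stable molecule and a good fragment to expel.

Three things have to be known now: how far the bonds stretch, how much bonding remains, and what the step costs. Take the carbon-oxygen bond. The optimised structures have C6-O8 measuring 1.44 Å at the reactant end of the path and C6-O8 measuring 2.22 Å at the transition state. The forecast of 2.10 Å for C6-O8 is 0.12 Å shorter than the calculated value and counts as a hit.

Now the carbon-carbon bond, where the calculation has C7-C4 measuring 1.52 Å at the reactant end of the path and C7-C4 measuring 1.76 Å at the transition state. The forecast of 2.25 Å for C7-C4 is 0.49 Å longer than the calculated value.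

A length alone leaves open how much bonding remains, and that needs a second measure. Bond orders are Wiberg bond orders in the IAO basis and charges are IAO charges, at B3LYP-D3(BJ)/def2-SVP. The two breaking bonds appear as C6-O8 with a bond order of 0.25 at the transition state and C7-C4 with a bond order of 0.62. The carbon chain of the diene carries C7-C5 with a bond order of 1.29, C1-C6 with a bond order of 1.39 and C5-C1 with a bond order of 1.42. On the departing fragment there is O8-C4 with a bond order of 1.51.

How far has each breaking bond come? C6-O8 has made 72% of its change in bond order, and C7-C4 has made 36% of its change in bond order. On average the two breaking bonds stand at 54% of their change in bond order. What does that make of the look of the saddle point? The blind forecast that the transition state would be central holds: the saddle point is central.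

One doubt remains on the sequence of events. Along the path C6-O8 changes before C7-C4. Along the path the bonds change in one stage.

What is left is the cost. What follows is electronic energy at ωB97M-V/def2-TZVP on geometries from B3LYP-D3(BJ)/def2-SVP in the gas phase wherever nothing else is named, with each barrier counted from the minimum at the reactant end of the path. How do the two ends of the path compare? The calculation arrives at a 1.3 kcal/mol reaction energy in electronic energy between the minima at the two ends of the path at ωB97M-V/def2-TZVP//B3LYP-D3(BJ)/def2-SVP in the gas phase. And how high is the pass between them? The path has to cross a barrier of 42.1 kcal/mol in electronic energy above the minimum at the reactant end of the path at ωB97M-V/def2-TZVP//B3LYP-D3(BJ)/def2-SVP in the gas phase. The blind forecast of 43.0 kcal/mol for the barrier in electronic energy above the minimum at the reactant end of the path at ωB97M-V/def2-TZVP//B3LYP-D3(BJ)/def2-SVP in the gas phase lies 0.9 kcal/mol over the calculated value and counts as a hit.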